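What happens to the atoms in this step, and how high is its barrier?

Look at the drawing: `C[C:1](=[CH2:3])[CH:5]=[O:2].C1C[CH:7]=[CH:4]O1>>C[C:1]1=[CH:5][O:2][C@@H:7]2CCO[C@@H:4]2[CH2:3]1`. The step drawn here, read from left to right, is a hetero-Diels-Alder reaction of a heterodiene with an alkene.

Start with what sits on the reacting atoms. The heterodiene is methacrolein, `[CH2:3]=[C:1](C)[CH:5]=[O:2]`, and its reacting chain runs through four atoms: C3, C1, C5 and O2. C3 is a methylene end, doubly bonded to C1. C1 carries the methyl group and is singly bonded to C5. C5 is the aldehyde carbon, with one hydrogen and a double bond to the carbonyl oxygen O2. The alkene is a dihydrofuran, `[CH:7]1=[CH:4]OCC1`: a five-membered ring with one oxygen, and its double bond is C4-C7. C4 is bonded directly to the ring oxygen, C7 to a ring methylene group, and each of the two bears one hydrogen.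

The bond C3-C4 forms, linking the methylene end to the alkene carbon that bears the ring oxygen. The bond O2-C7 forms, linking the carbonyl oxygen to the other alkene carbon. In the same step C3-C1 drops to a single bond, C5-O2 drops to a single bond and C4-C7 drops to a single bond, while C1-C5 rises to a double bond. At the saddle point the reacting atoms form a ring of six atoms, and the transition state is exo.

The product, `C[C:1]1=[CH:5][O:2][C@@H:7]2CCO[C@@H:4]2[CH2:3]1`, holds a new six-membered ring, fused to the five-membered ring at C4 and C7. In the new ring, C1 keeps its methyl group on the new double bond, O2 stands between C5 and C7, and C3 is a methylene group between C1 and C4. C4 and C7 are now stereocentres, each with one hydrogen.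

Barriers from the separated molecules, in electronic energy, in the gas phase, on geometries optimised at B3LYP-D3(BJ)/def2-SVP. 28.3 kcal/mol at B3LYP/def2-SVP, 21.3 kcal/mol at B3LYP-D3(BJ)/def2-SVP: this step's barrier moves by -7.0 kcal/mol between the two. Over 153 steps of the class, computed alike, that change has a median of -7.4 kcal/mol; its middle eight tenths run from -8.5 kcal/mol to -6.5 kcal/mol: this step lies inside that span. Add the class's median to a barrier at B3LYP/def2-SVP: in eight of ten or more of these steps the sum lay within 1.1 kcal/mol of the barrier at B3LYP-D3(BJ)/def2-SVP; on a next step of the class allow for as much. For this step the sum is 20.9 kcal/mol and the barrier at B3LYP-D3(BJ)/def2-SVP 21.3 kcal/mol: 0.4 kcal/mol apart, within the allowance.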